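`CCO/[CH:3]=[CH:8]/[O:7][CH2:9]/[CH:1]=[CH:6]\C`

Two bonds carry this step: C3-C6 forms and O7-C9 breaks. The starting molecule is `CCO/[CH:3]=[CH:8]/[O:7][CH2:9]/[CH:1]=[CH:6]\C`, in which O7 links the C3-C8 double bond on one side to the methylene C9 on the other, and C9 in turn is joined to the C1-C6 double bond.

What happens to the bonds in between? In the drawn structures C8-O7 rises to a double bond, giving the aldehyde group of `CCO[C@H:3]([C@@H:6](C)[CH:1]=[CH2:9])[CH:8]=[O:7]`. C9-C1 rises to a double bond as well and becomes the terminal vinyl group. C3-C8 drops to a single bond, and C1-C6 drops to a single bond. C3 keeps its ethoxy group and C6 its methyl group, and both become stereocentres in the product.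

What shape do the reacting atoms take at the saddle point? C3, C8, O7, C9, C1 and C6 form a ring of six atoms there, and the optimised structure is a boat.

How high is the saddle point, and counted in which way? One convention has to be fixed before any energy is quoted: what follows is electronic energy at ωB97M-V/def2-TZVP on geometries from B3LYP-D3(BJ)/def2-SVP in the gas phase wherever nothing else is named, with each barrier counted from the reactant at its lowest located minimum. Under it the calculation finds a 35.4 kcal/mol barrier in electronic energy above the reactant at its lowest located minimum at ωB97M-V/def2-TZVP//B3LYP-D3(BJ)/def2-SVP in the gas phase.

What do other levels of theory give on the very same geometries? Side by side, the barrier in electronic energy above the reactant at its lowest located minimum in the gas phase, always with the saddle point and the minima on both sides as optimised at B3LYP-D3(BJ)/def2-SVP, comes to 27.3 kcal/mol at B3LYP-D3(BJ)/def2-SVP, 26.1 kcal/mol at B3LYP-D3(BJ)/6-31G(d), 31.4 kcal/mol at PBE0-D3(BJ)/def2-SVP and 35.4 kcal/mol at ωB97M-V/def2-TZVP.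

How does each of the two other small-basis levels stand against the level of the geometry? For one of them, set against B3LYP-D3(BJ)/def2-SVP, B3LYP-D3(BJ)/6-31G(d)//B3LYP-D3(BJ)/def2-SVP lowers the barrier, counted from the reactant at its lowest located minimum, by 1.2 kcal/mol, both in electronic energy in the gas phase. For the other, set against B3LYP-D3(BJ)/def2-SVP, PBE0-D3(BJ)/def2-SVP//B3LYP-D3(BJ)/def2-SVP raises the barrier, counted from the reactant at its lowest located minimum, by 4.2 kcal/mol, both in electronic energy in the gas phase.

What does a surrounding medium do to the same saddle point? With acetonitrile in one continuum description, going from the gas phase to a conductor-like polarizable continuum model of acetonitrile at B3LYP-D3(BJ)/def2-SVP, in electronic energy, lowers the barrier, counted from the reactant at its lowest located minimum, by 1.4 kcal/mol. In the other description of that solvent, going from the gas phase to the SMD (solvation model based on density) continuum model of acetonitrile at B3LYP-D3(BJ)/def2-SVP, in electronic energy, moves the barrier, counted from the reactant at its lowest located minimum, by 0.9 kcal/mol, which counts as about the same. Toluene comes in the same two descriptions: going from the gas phase to a conductor-like polarizable continuum model of toluene at B3LYP-D3(BJ)/def2-SVP, in electronic energy, moves the barrier, counted from the reactant at its lowest located minimum, by 0.7 kcal/mol, which counts as about the same. Finally, going from the gas phase to the SMD (solvation model based on density) continuum model of toluene at B3LYP-D3(BJ)/def2-SVP, in electronic energy, moves the barrier, counted from the reactant at its lowest located minimum, by 0.5 kcal/mol, which counts as about the same.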